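A: Start with what is drawn. The reactant `CC(C)(C)[C:2]([O:6][CH2:7][CH:5]=[CH2:4])=[CH2:1]` has a tert-butyl group on C2, and C2 also carries the methylene end C1 and the oxygen O6. On the other side of O6 stands an allyl group: the methylene C7, then C5, then the methylene end C4.

B: What does the product ask of these atoms?

A: The whole change is `CC(C)(C)[C:2]([O:6][CH2:7][CH:5]=[CH2:4])=[CH2:1]>>CC(C)(C)[C:2](=[O:6])[CH2:1][CH2:4][CH:5]=[CH2:7]`. C1-C4 forms and O6-C7 breaks. C2-O6 rises to a double bond, and C7-C5 rises to a double bond. C1-C2 drops to a single bond, and C5-C4 drops to a single bond. The tert-butyl group ends up beside the new carbonyl group.

B: The six labelled atoms close a ring of six at the saddle point. Where is the fork, if the bonds are the same?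

A: In the shape of that ring. One path goes by the name boat, the other by the name chair, and both end at `C=CCCC(=O)C(C)(C)C`. Three questions are open. How long are the two changing bonds in each shape? Which of the two has come further? How high is each barrier?

B: Take the boat.

A: Its optimised saddle point has C1-C4 at 2.39 Å and O6-C7 at 1.95 Å at the boat transition state. A word on the scheme: charges are IAO charges and bond orders are Wiberg bond orders in the IAO basis, at B3LYP-D3(BJ)/def2-SVP. By that count, O6-C7 is further along than C1-C4 at the boat transition state.

B: And the chair?

A: There the geometry shows C1-C4 at 2.37 Å and O6-C7 at 1.88 Å at the chair transition state. On the sequence, at the chair transition state, O6-C7 is further along than C1-C4.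

B: Where along the path do the two saddle points lie?

A: In the calculation the transition state is central in both paths.

B: Now the energies. From which zero are they counted?

A: The convention: barriers are counted from the reactant at its lowest located minimum; unless something else is named they are given in electronic energy, in the gas phase, at ωB97M-V/def2-TZVP//B3LYP-D3(BJ)/def2-SVP. The product is common to both shapes, and the reaction energy in electronic energy between the separate, relaxed molecules of the two sides at ωB97M-V/def2-TZVP//B3LYP-D3(BJ)/def2-SVP in the gas phase on the chair path, -20.3 kcal/mol, and that on the boat path, -20.3 kcal/mol, are about the same.

B: Then the barriers.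

A: The computed result is that from the chair path to the boat path the barrier in electronic energy above the reactant at its lowest located minimum at ωB97M-V/def2-TZVP//B3LYP-D3(BJ)/def2-SVP in the gas phase goes up by 2.6 kcal/mol, from 34.2 kcal/mol to 36.8 kcal/mol.

B: The verdict?

A: As the barriers stand, the chair path is favoured over the boat path, of the paths computed.

B: Does the geometry's own level give the same order?

A: There, the barrier in electronic energy above the reactant at its lowest located minimum at B3LYP-D3(BJ)/def2-SVP in the gas phase on the chair path, 28.7 kcal/mol, is lower than that on the boat path, 30.4 kcal/mol.

B: What do the two saddle points share?

A: By the computed geometries and charges, the two paths are about the same in the C1-C4 distance, the charge on C1, the charge on O6, the charge on C7 and the charge on C4, all at the transition state.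

B: That leaves the breaking bond. How do the two shapes compare in it?

A: Side by side, O6-C7 at the chair transition state, 1.88 Å, is shorter than that bond at the boat transition state, 1.95 Å.

B: Does the O6-C7 distance go along with the barrier in this pair?

A: In this pair the lower barrier in electronic energy above the reactant at its lowest located minimum at ωB97M-V/def2-TZVP//B3LYP-D3(BJ)/def2-SVP in the gas phase goes with the shorter O6-C7 distance at the transition state.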